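`C/[C:4](C[C:6](=O)[OH:8])=[CH:7]\N`

A: Start with the bonds. C6-C4 forms and C7-O8 forms, while C6-O8 breaks. The reactant is `C/[C:4](C[C:6](=O)[OH:8])=[CH:7]\N`, the product `C[C:4]1([CH:7](N)[OH:8])C[C:6]1=O`.

B: Let me read that off the drawing. O8 is the hydroxyl oxygen of the acid group on C6, and C7 is the alkene carbon that carries the amino group. Where does O8 end up?

A: On C7, still bearing its hydrogen. The hydroxyl group leaves the carbonyl carbon C6 and lands on the alkene carbon C7. C4, the other alkene carbon, bears the methyl group and takes up C6.

B: And C4-C7?

A: C4-C7 drops to a single bond. C4 and C6 are already linked through a methylene carbon, so the new bond closes a three-membered carbon ring in the product, with the carbonyl oxygen still on C6.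

B: Which atoms take part at the saddle point?

A: C4, C6, C7 and O8. At the saddle point the reacting atoms form a ring of four atoms.

B: Then my questions. How high is the barrier for this exchange? And how does the number differ when other levels are applied to the same stationary points?

A: A word on conventions before any energy: the level is B3LYP-D3(BJ)/def2-SVP in the gas phase and the energies are given in electronic energy, unless something else is named; a barrier is counted from the minimum at the reactant end of the path. The other levels are single points on the structures optimised there.

B: Good. The barriers, then, with the geometry's own level at the head of the list.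

A: For this hydroxyl transfer with ring closure, on the geometries optimised at B3LYP-D3(BJ)/def2-SVP, the saddle point's and those of the minima on both sides, the barrier in electronic energy above the minimum at the reactant end of the path in the gas phase comes to 72.8 kcal/mol at B3LYP-D3(BJ)/def2-SVP, 73.4 kcal/mol at B3LYP/def2-SVP, 75.4 kcal/mol at M06-2X/def2-TZVP and 73.3 kcal/mol at ωB97M-V/def2-TZVP.

B: What about the reaction energy, in the same order of levels?

A: From `C/C(=C\N)CC(=O)O` to `CC1(C(N)O)CC1=O` the calculation finds a 41.5 kcal/mol reaction energy in electronic energy between the minima at the two ends of the path at B3LYP-D3(BJ)/def2-SVP in the gas phase. With the dispersion term left off there is a 42.3 kcal/mol reaction energy in electronic energy between the minima at the two ends of the path at B3LYP/def2-SVP//B3LYP-D3(BJ)/def2-SVP in the gas phase.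

B: And the two levels with the other basis set?

A: One of them yields a 38.6 kcal/mol reaction energy in electronic energy between the minima at the two ends of the path at M06-2X/def2-TZVP//B3LYP-D3(BJ)/def2-SVP in the gas phase. The other yields a 39.3 kcal/mol reaction energy in electronic energy between the minima at the two ends of the path at ωB97M-V/def2-TZVP//B3LYP-D3(BJ)/def2-SVP in the gas phase.

B: Now the shifts of the barrier against the geometry's own level, one at a time.

A: In the computed numbers, going from B3LYP-D3(BJ)/def2-SVP to B3LYP/def2-SVP//B3LYP-D3(BJ)/def2-SVP, in electronic energy in the gas phase, moves the barrier, counted from the minimum at the reactant end of the path, by 0.6 kcal/mol, which counts as about the same.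

B: Next level?

A: For the same saddle point, going from B3LYP-D3(BJ)/def2-SVP to M06-2X/def2-TZVP//B3LYP-D3(BJ)/def2-SVP, in electronic energy in the gas phase, raises the barrier, counted from the minimum at the reactant end of the path, by 2.5 kcal/mol.

B: And the remaining one?

A: Here, going from B3LYP-D3(BJ)/def2-SVP to ωB97M-V/def2-TZVP//B3LYP-D3(BJ)/def2-SVP, in electronic energy in the gas phase, moves the barrier, counted from the minimum at the reactant end of the path, by 0.5 kcal/mol, which counts as about the same.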